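A: The forecaster could see the drawn structures and the bonds that change, and it could see no number of the calculation. The step it saw was this: `N(C(=O)c1cnc([c:4](n1)[Cl:2])C(C)(C)C)c1c(cccc1)F.C[NH:7]C>>C[NH+:7](C)[c:4]1c(C(C)(C)C)ncc(n1)C(Nc1ccccc1F)=O.[Cl-:2]`.

B: What does the drawing itself give?

A: C4 is a ring carbon that bears Cl2. Its neighbours in the ring are a nitrogen and the carbon that carries the tert-butyl group. N7 of the dimethylamine bears one hydrogen and two methyl groups. C4-N7 forms and C4-Cl2 breaks. The product side has a positive charge on N7, next to a chloride ion. In kind, the step is an attack of a neutral amine at a chlorine-bearing heteroaryl carbon.

B: What did the forecaster make of the ring?

A: The forecaster reasoned that the ring nitrogen beside C4 would give the strongest activation. It argued that negative charge from the attack could rest on that nitrogen. The second ring nitrogen should help inductively, and the amide carbonyl should add a further pull.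

B: And what counted against the step?

A: In the gas phase the step should separate charge, with only internal electrostatics to stabilize it. The tert-butyl group should hinder the approach of the dimethylamine, and it was thought to be a weak electron donor as well. The forecaster concluded that both effects would raise the barrier.

B: And the two bonds?

A: The forecaster pictured C4-N7 as well developed at the saddle point but longer than a normal single bond. It expected C4-Cl2 to be clearly stretched, because chloride departure should relieve the energy cost.

B: Now the calculation. How large is the barrier?

A: The origin of coordinates and energies is OrbMol v2, which is a neural network potential. Barriers count from the isolated molecules, in gas-phase electronic energy. In the calculation this step has a barrier that comes to 19.5 kcal/mol. The blind forecast of 31.0 kcal/mol for the barrier came out 11.5 kcal/mol too high. The path was traced from one initial conformer.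

B: How far have the two bonds changed at the saddle point?

A: The charges and the Wiberg bond orders are those of GFN2-xTB. The saddle point carries a bond order of 0.55 for C4-N7 at the transition state and a bond order of 0.76 for C4-Cl2.

B: What are the lengths of the forming bond?

A: The product shows C4-N7 measuring 1.47 Å at the path's product end, and the saddle point shows C4-N7 at 1.76 Å in the transition state. The guess of 1.68 Å for C4-N7 ended up 0.08 Å too short.

B: And the breaking bond?

A: The reactant shows C4-Cl2 of length 1.74 Å at the start of the path, and the saddle point shows C4-Cl2 at 1.91 Å at the transition state. The guess of 2.25 Å for C4-Cl2 was 0.34 Å too long. The potential was fitted to ωB97M-V in def2-TZVPD. To agree with DFT on like steps, the energy of the saddle point was lowered by three tenths of a kcal/mol.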